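A hydrogen on one carbon and an ethylsulfonyl group on the other are what the drawing puts at the reacting carbons of `[CH:7]#[N+:8][O-:5].CCS(=O)(=O)[C:2]#[N:1]>>CCS(=O)(=O)[c:2]1[o:5][n:8][cH:7][n:1]1`.

The step drawn here, read from left to right, is a 1,3-dipolar cycloaddition of a nitrile oxide to a cyano group.

What is each molecule? In `[CH:7]#[N+:8][O-:5]`, C7 carries the hydrogen and a triple bond to N8; N8 bears the formal positive charge, and O5, bound to N8, bears the formal negative charge. In `CCS(=O)(=O)[C:2]#[N:1]`, the cyano group, C2 triple-bonded to N1, stands directly on the sulfur, and N1 is the terminal atom.

Which bonds are new? Two bonds form: C7-N1 joins the carbon of the nitrile oxide to the nitrogen of the cyano group, and O5-C2 joins the oxygen of the nitrile oxide to the carbon of the cyano group.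

What becomes of the triple bonds? C7-N8 and N1-C2 are drawn triple in the reactants and as ring bonds in the product.

What does the product look like? In `CCS(=O)(=O)[c:2]1[o:5][n:8][cH:7][n:1]1`, the ring runs C2, O5, N8, C7, N1 and back to C2, and the drawing has no formal charges.

A barrier is counted from the separated molecules; a solvent model enters by single points alone, on the geometries optimised in the gas phase; every barrier here is an electronic energy at B3LYP-D3(BJ)/def2-SVP.

For this step a barrier of 7.5 kcal/mol in the gas phase stands beside one of 11.1 kcal/mol in a conductor-like polarizable continuum model of acetonitrile; that makes a shift of +3.6 kcal/mol.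

Among the steps counted for the class, 66 in all, this change of medium moves the barrier by +3.7 kcal/mol in the median; +2.7 kcal/mol to +5.1 kcal/mol covers eight of ten steps; this step is one of the counted; it lies within that span.

For a further step that belongs to this class, to get the barrier in the conductor-like model of acetonitrile, add 3.7 kcal/mol to the one in the gas phase, plus or minus 1.4 kcal/mol, the span's greatest distance from the median; that margin is on the change of medium alone.

For the step at hand, 7.5 kcal/mol plus 3.7 kcal/mol gives 11.2 kcal/mol; in the conductor-like model of acetonitrile the calculation finds 11.1 kcal/mol; the gap, 0.1 kcal/mol, lies inside the margin; without the 3.7 kcal/mol of the rule the gap is 3.6 kcal/mol.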